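Which bonds have to be made and broken in `CCOC(=O)C[CH2:1][N+:6]#[C-:4]>>CCOC(=O)C[CH2:1][C:4]#[N:6]`? C1-C4 has to form and C1-N6 has to break. One bond forms, one bond breaks, and the drawing has the same atoms on both sides.

What does the reactant look like? One end is an ethyl ester: an ethyl group on oxygen, and that oxygen on a carbonyl carbon. From the carbonyl carbon runs a chain of two methylene groups, and the methylene group away from the carbonyl is C1. C1 is bound to N6, and N6 carries a triple bond to C4, the terminal carbon of the isocyano group. As drawn, N6 bears a formal positive charge and C4 a formal negative charge.

What does the product look like? The ester end and the two methylene groups are drawn as before. C1 is now bound to C4, and C4 carries a triple bond to N6, which has no other neighbour. This is a cyano group, and the product is drawn with no formal charge on any atom.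

What happens to the atoms between these two structures? The carbon and the nitrogen of the triple bond stay joined, and that bond is drawn triple on both sides. C1 exchanges its neighbour: C4 takes on a bond that it lacks in the reactant, and N6 gives one up. The drawing has one reactant and one product, so this is a rearrangement within a single molecule, and a carbon-carbon bond takes the place of a carbon-nitrogen bond.

Does the ester group take part? Its carbonyl and its ethyl group are drawn alike on both sides, and neither of the two changing bonds touches them.

How high is the saddle point between these two structures?

No structure was relaxed in a solvent: each number there rests on single points at the gas-phase geometries and is set against the gas phase; energies are electronic, at B3LYP-D3(BJ)/def2-SVP, the barrier counted from the minimum at the reactant end of the path; 0.5 kcal/mol or less counts as about the same. For this rearrangement, the calculation finds a barrier of 43.7 kcal/mol in the gas phase.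

In acetonitrile the conductor-like model raises the barrier by 1.0 kcal/mol and SMD raises it by 0.3 kcal/mol: the second counts as about the same as in the gas phase. In toluene the conductor-like model raises the barrier by 0.5 kcal/mol and SMD raises it by 0.1 kcal/mol: both count as about the same as in the gas phase. In the conductor-like model the barrier comes out about the same in acetonitrile and in toluene: 0.5 kcal/mol apart.

By charge is meant the IAO charge. The labelled atoms as drawn are the methylene carbon C1, the nitrogen N6 and the terminal carbon C4, and at them C1-C4 forms and C1-N6 breaks. The labelled atoms bear about as much charge, whatever its sign, at the transition state as at the reactant end of the path. Of every 100 steps computed alike whose labelled atoms bear about as much charge, signs aside, at the transition state, acetonitrile in the conductor-like model lowers the barrier in 51, leaves it about the same in 33 and raises it in 16: this step is one of the 16 with the higher barrier; in SMD acetonitrile leaves this step's barrier about the same.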